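Both `N#Cc1cccc([N:9]2[CH2:3][C:8]2(C#N)C#N)c1` and `N#C[C:8]1(C#N)[CH2:3][N:9]1c1c(F)c(F)c(F)c(F)c1F` are three-membered rings holding one nitrogen and two carbons. In each, C8 carries the two cyano groups, C3 is a plain methylene end, and N9 carries an aryl group. That aryl group is the one change: 3-cyanophenyl in one member, pentafluorophenyl in the other. It sits directly on N9, an atom at which a bond changes. The C8-C3 bond breaks and the N9-C3 bond rises to a double bond. That opens the ring to `[CH2:3]=[N+:9](c1cccc(C#N)c1)[C-:8](C#N)C#N` and `[CH2:3]=[N+:9](c1c(F)c(F)c(F)c(F)c1F)[C-:8](C#N)C#N`, each drawn with a positive N9 and a negative C8.

The forecaster reasoned that the two cyano groups on C8 would serve both members alike. It reasoned that the comparison would come down to the nitrogen end. The forecaster argued that the lone pair on N9 would have to feed the breaking bond, and that N9 would turn electron-poor at the transition state. It thought that an aryl group pulling electrons from N9 would fight the opening. It expected the 3-cyanophenyl group to pull only through its meta cyano group. It expected the pentafluorophenyl group to be a stronger sink, with five fluorines pulling on the ring and on N9. The forecaster reasoned that this group would hold the lone pair tighter in the closed ring and would leave N9 poorly supported at the transition state. The forecaster concluded that the 3-cyanophenyl member should have the lower barrier, and it guessed a size for the gap.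

The level is ωB97M-V/def2-TZVP//B3LYP-D3(BJ)/def2-SVP in the gas phase and the energies are given in electronic energy, unless something else is named; a barrier is counted from the reactant at its lowest located minimum. On the order of the two barriers, the blind forecast that the 3-cyanophenyl member would have the lower barrier holds: the barrier in electronic energy above the reactant at its lowest located minimum at ωB97M-V/def2-TZVP//B3LYP-D3(BJ)/def2-SVP in the gas phase for the 3-cyanophenyl member, 33.4 kcal/mol, is lower than that for the pentafluorophenyl member, 38.5 kcal/mol. As for the size of the gap, the blind forecast of 3.0 kcal/mol for the gap by which the 3-cyanophenyl member would lie below the other, both barriers taken in electronic energy above the reactant at its lowest located minimum at ωB97M-V/def2-TZVP//B3LYP-D3(BJ)/def2-SVP in the gas phase, came out 2.1 kcal/mol too small. Going from the 3-cyanophenyl member to the pentafluorophenyl member, the barrier in electronic energy above the reactant at its lowest located minimum at ωB97M-V/def2-TZVP//B3LYP-D3(BJ)/def2-SVP in the gas phase of the pentafluorophenyl member lies 5.1 kcal/mol above that of the 3-cyanophenyl member.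

Now the two transition states, side by side. The bond orders are of Wiberg's kind, in the IAO basis and the charges are IAO charges, at B3LYP-D3(BJ)/def2-SVP. At the two ends of the C8-C3 bond, the two members are about the same in the charge on C8 and the charge on C3, all at the transition state. Along the way from ring to open form, the transition state of the 3-cyanophenyl member is central, and the transition state of the pentafluorophenyl member is late. Both members end at the open form, and the reaction energy in electronic energy between the separate, relaxed molecules of the two sides at ωB97M-V/def2-TZVP//B3LYP-D3(BJ)/def2-SVP in the gas phase for the pentafluorophenyl member, 10.8 kcal/mol, is higher than that for the 3-cyanophenyl member, 8.4 kcal/mol. To see what hangs on the method: the barrier in electronic energy above the reactant at its lowest located minimum at B3LYP-D3(BJ)/def2-SVP in the gas phase for the 3-cyanophenyl member, 25.2 kcal/mol, is lower than that for the pentafluorophenyl member, 29.2 kcal/mol.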